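The question is which bonds change in `COC(=O)C[N+:9](=[CH2:3])[O-:2].N#CC[CH:4]=[CH2:5]>>COC(=O)C[N:9]1[CH2:3][C@@H:4](CC#N)[CH2:5][O:2]1`, and what barrier the step carries. The step drawn here, read from left to right, is a 1,3-dipolar cycloaddition of a nitrone to an alkene.

Two bonds have to be made, C3-C4 and O2-C5, and no bond breaks as drawn: C3-N9 drops to a single bond, and C4-C5 drops to a single bond. The nitrone `COC(=O)C[N+:9](=[CH2:3])[O-:2]` supplies three of the reacting atoms: C3, N9 and O2. C3 is a methylene end, doubly bonded to N9 and carrying two hydrogens. N9 bears the formal positive charge, and its third substituent is a methylene group leading to a methyl ester, so one carbon stands between N9 and the carbonyl carbon. O2 is bonded to N9 alone and bears the formal negative charge. The alkene `N#CC[CH:4]=[CH2:5]` supplies the other two reacting atoms, C4 and C5. C5 is its terminal methylene end, with two hydrogens. C4 carries one hydrogen and a cyanomethyl group, a methylene linked to the cyano group, so the nitrile carbon lies two bonds from C4. As drawn, C3 joins the substituted alkene carbon and O2 joins the terminal one. The product `COC(=O)C[N:9]1[CH2:3][C@@H:4](CC#N)[CH2:5][O:2]1` holds a new saturated five-membered ring, running N9, C3, C4, C5, O2 and back to N9. Both formal charges are gone, N9 keeps the ester side chain, C3 and C5 are ring methylenes, and C4 is a stereocentre bearing the cyanomethyl group.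

The geometries come from B3LYP-D3(BJ)/def2-SVP; the barriers, electronic energies in the gas phase, count from the separated molecules. This step's numbers are for its exo transition state, which lies above the endo one. +5.1 kcal/mol: by so much this step's barrier moves from B3LYP-D3(BJ)/def2-SVP, 5.6 kcal/mol, to B3LYP-D3(BJ)/def2-TZVP, 10.7 kcal/mol. The class's own record, 299 steps computed alike: a median move of +5.5 kcal/mol, eight of ten from +4.3 kcal/mol to +6.6 kcal/mol: this step lies inside that span. For a next step of this class computed alike: add the class's median to the barrier at B3LYP-D3(BJ)/def2-SVP and allow for 1.2 kcal/mol: so near the sum came to the barrier at B3LYP-D3(BJ)/def2-TZVP in eight of ten or more of these steps. Held against this step: the sum, 11.1 kcal/mol, lies 0.4 kcal/mol from the barrier at B3LYP-D3(BJ)/def2-TZVP, 10.7 kcal/mol: inside the allowance.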